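`CO[c:9]1nc[cH:1][n:4][n:3]1.Fc1ccc(C[C:2]#[CH:8])cc1`

Two bonds have to be made here, C9-C2 and C1-C8, and two have to be broken, C9-N3 and N4-C1, and we write the whole change on the board as `CO[c:9]1nc[cH:1][n:4][n:3]1.Fc1ccc(C[C:2]#[CH:8])cc1>>CO[c:9]1nc[cH:1][cH:8][c:2]1Cc1ccc(F)cc1.[N:4]#[N:3]`. Let us take the partners slowly, one at a time. The ring of `CO[c:9]1nc[cH:1][n:4][n:3]1` is six-membered and holds three nitrogen atoms. Within that ring C9 carries the methoxy group and is bonded to N3, N3 is bonded to N4, and N4 is bonded to C1, which carries a hydrogen. The third ring nitrogen stands between C9 and the ring carbon next to C1. The other partner, `[CH:8]#[C:2]Cc1ccc(F)cc1`, is a terminal alkyne: C2 carries the fluorobenzyl group, C8 carries a hydrogen, and C2-C8 is a triple bond as drawn. So C2 has to end up on C9, and C8 on C1. N3 and N4 leave as `N#N`, triple-bonded to each other, and C2-C8 drops from a triple bond to an aromatic ring bond. The ring of the organic product, `CO[c:9]1nc[cH:1][cH:8][c:2]1Cc1ccc(F)cc1`, is six-membered and holds one nitrogen atom. In that product C9 and C2 are neighbours, with the methoxy group still on C9 and the fluorobenzyl group still on C2, and C1 and C8 each keep their hydrogen.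

As drawn, from left to right, this step is a Diels-Alder reaction of a triazine or pyridazine with an alkyne in which dinitrogen leaves in the same kinetic step. From the saddle point the path followed at this level leads down to the aromatic ring and dinitrogen and passes the bicyclic adduct's geometry without stopping at a minimum.

Two conventions go up on the board next. The level is B3LYP-D3(BJ)/def2-SVP in the gas phase, the energies are given in electronic energy and a barrier is counted from the complex of the two partners, unless something else is named. The charges are IAO charges and the bond orders are of Wiberg's kind, in the IAO basis.

Now we look at the gaps between C9 and C2 and between C1 and C8, and at the ring bonds C9-N3 and N4-C1. Once 1% of the stretch of the path in which the bonds change lies behind, the electronic energy at B3LYP-D3(BJ)/def2-SVP in the gas phase has come to 19.6 kcal/mol above the complex of the two partners; C9-C2 measures 2.58 Å (bond order 0.07), C1-C8 measures 2.34 Å (0.12), C9-N3 measures 1.36 Å (1.30), N4-C1 measures 1.35 Å (1.39).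

Where on the way does the transition state lie? 18% of the stretch of the path in which the bonds change lies before the transition state. And how high is that saddle point? Its computed height is a 28.9 kcal/mol barrier above the complex of the two partners, in electronic energy at B3LYP-D3(BJ)/def2-SVP in the gas phase. Beside that we set a 31.5 kcal/mol barrier above the complex of the two partners, in electronic energy at ωB97M-V/def2-TZVP//B3LYP-D3(BJ)/def2-SVP in the gas phase.

How far have C9-C2, C1-C8, C9-N3 and N4-C1 come at that saddle point? At the transition state the four forming and breaking bonds stand, on average, at 20% of their change in bond order; under 40% counts as early and over 60% as late, so it is early; the per cent of the stretch measures something else, the place on the way. And which has come further there, C1-C8 or C9-N3? At the transition state, C1-C8 is further along than C9-N3.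

Do the four bonds change together or one after the other? Along the path C9-N3 lags behind C1-C8, and along the path N4-C1 lags behind C1-C8. Along the path C9-C2 changes before C9-N3, and along the path C9-C2 changes before N4-C1. For the two ring bonds, along the path N4-C1 and C9-N3 change together.

At what place on the way does each bond reach the middle of its change? C1-C8 has made half of its change by 27% of the stretch of the path in which the bonds change, and C9-C2 has made half of its change by 37% of that stretch. N4-C1 has made half of its change by 66% of that stretch, and C9-N3 has made half of its change by 67% of that stretch. The path runs in two stages through a single transition state, with no minimum between them.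

Then we go back to the same four pairs of atoms, C9 with C2, C1 with C8, C9 with N3, and N4 with C1. Once 74% of the stretch of the path in which the bonds change lies behind, the electronic energy at B3LYP-D3(BJ)/def2-SVP in the gas phase has come to 22.1 kcal/mol below the complex of the two partners; C9-C2 measures 1.47 Å (bond order 1.07), C1-C8 measures 1.46 Å (1.15), C9-N3 measures 1.82 Å (0.49), N4-C1 measures 1.82 Å (0.51).

The point at 74% of that stretch is not the path's end: its energy stands 71.4 kcal/mol above the minimum at the product end of the path. The calculation gives a reaction energy that comes to -93.5 kcal/mol between the minima at the two ends of the path, in electronic energy at B3LYP-D3(BJ)/def2-SVP in the gas phase.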